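`CC[C@:3]1(CC#N)[CH2:1][C:6](=O)[O:5]1`

A: C3 carries an ethyl group and a cyanomethyl group, and it bears no hydrogen. Its two remaining bonds go to O5 and to the methylene carbon C1, and both of those atoms are joined to C6, which also carries a carbonyl oxygen without a label.

B: So there is a ring. What is the step as drawn?

A: It is `CC[C@:3]1(CC#N)[CH2:1][C:6](=O)[O:5]1>>CC[C:3](CC#N)=[O:5].O=[C:6]=[CH2:1]`.

B: How large is that ring in the reactant?

A: It has four atoms: C3, C1, C6 and O5. This is a four-membered lactone, with O5-C6 as its ester bond. C3 is a stereocentre as drawn, with four different groups on it.

B: Which bonds change on the way to the two products?

A: C1-C3 breaks and O5-C6 breaks. C1-C6 rises to a double bond, and C3-O5 rises to a double bond.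

B: Walk round the ring. Where do those changes lie?

A: The two bonds that break stand opposite each other in the ring, and so do the two that gain double-bond character. The ring therefore splits into two units of two ring atoms each, C3 with O5 and C1 with C6.

B: What do those units become?

A: C3 and O5 end up in `CC[C:3](=[O:5])CC#N`, a ketone whose carbonyl carbon C3 still holds the ethyl and cyanomethyl groups. C1 and C6 end up in `[CH2:1]=[C:6]=O`, ketene, where C6 has double bonds to C1 and to its oxygen.

B: Does anything change outside the ring?

A: The ethyl group and the cyano group keep all their bonds, C1 keeps its two hydrogens, and no hydrogen moves. C3 is no longer a stereocentre in the ketone.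

B: Are there formal charges anywhere?

A: There are none on either side: one neutral molecule gives two neutral molecules.

B: How high is the barrier for this cleavage?

A: No structure was relaxed in a solvent: each number there rests on single points at the gas-phase geometries and is set against the gas phase; energies are electronic, at B3LYP-D3(BJ)/def2-SVP, the barrier counted from the minimum at the reactant end of the path; 0.5 kcal/mol or less counts as about the same. The calculation finds for this cleavage a barrier of 53.2 kcal/mol in the gas phase.

B: For acetonitrile, the conductor-like model raises the barrier by 1.5 kcal/mol; SMD raises it by 1.7 kcal/mol.

A: For toluene, the conductor-like model raises the barrier by 0.9 kcal/mol; SMD raises it by 1.0 kcal/mol.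

B: Acetonitrile leaves the barrier 0.6 kcal/mol above where toluene leaves it, both in the conductor-like model.

A: By charge is meant the IAO charge.

B: The labelled atoms are C1, C3, O5 and C6, the atoms of the drawn reactant's ring, where C1-C3 and O5-C6 break while C1-C6 and C3-O5 rise to double bonds.

A: At the transition state the labelled atoms bear 0.26 e more charge, signs aside, than at the reactant end of the path. Of every 100 steps computed alike whose labelled atoms bear over 0.10 e more charge, signs aside, at the transition state, acetonitrile in the conductor-like model lowers the barrier in 73, leaves it about the same in 20 and raises it in 7: this step is one of the 7 with the higher barrier; in SMD acetonitrile raises this step's barrier.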